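`CC(C)(c1cc(F)cc(F)c1)[C:5]#[CH:9].C[S:1][OH:6]`

Look at the atoms that are going to react, and start with the alkyne. C9 is the end carbon and carries one hydrogen. C5 is its neighbour, and next to C5 sits a carbon bearing two methyl groups and a phenyl ring with two fluorine atoms on it. In the partner, S1 carries a methyl group and O6, and O6 carries H6. Here is the whole step as drawn: `CC(C)(c1cc(F)cc(F)c1)[C:5]#[CH:9].C[S:1][OH:6]>>CC(C)(c1cc(F)cc(F)c1)[C:5](=[CH2:9])[S@:1](C)=[O:6]`. As drawn, from left to right, this step is a syn addition of a sulfenic acid to an alkyne over five centres, giving the vinyl sulfoxide.

What has to change? C9-H6 forms, C5-S1 forms and O6-H6 breaks, while S1-O6 goes from single to double and C9-C5 is drawn triple on the left and double on the right. So the two alkyne carbons each receive one new partner: sulfur on C5, hydrogen on C9. You can read all of that from the drawing. What can you not read from it? Two questions stay open: how high is the barrier, and how far does that number differ from level to level on one set of structures?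

The saddle point and the minima on both sides were optimised at B3LYP-D3(BJ)/def2-SVP in gas phase. Every other level you meet in this case is a single point on those structures. One convention before any number: unless the sentence names something else, read every energy as electronic energy at B3LYP-D3(BJ)/def2-SVP in the gas phase and every barrier as measured from the separated molecules.

So how high is it? The calculation gives a 4.0 kcal/mol barrier in electronic energy above the separated molecules at B3LYP-D3(BJ)/def2-SVP in the gas phase. And the two ends of the step? Between them lies a -27.0 kcal/mol reaction energy in electronic energy between the separate, relaxed molecules of the two sides at B3LYP-D3(BJ)/def2-SVP in the gas phase.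

Now change the basis set alone. What do you get? You get a 4.4 kcal/mol barrier in electronic energy above the separated molecules at B3LYP-D3(BJ)/6-31G(d)//B3LYP-D3(BJ)/def2-SVP in the gas phase. The two ends of the step now come with a -31.2 kcal/mol reaction energy in electronic energy between the separate, relaxed molecules of the two sides at B3LYP-D3(BJ)/6-31G(d)//B3LYP-D3(BJ)/def2-SVP in the gas phase. How does that barrier compare with your starting number? In electronic energy in the gas phase, the change from B3LYP-D3(BJ)/def2-SVP to B3LYP-D3(BJ)/6-31G(d)//B3LYP-D3(BJ)/def2-SVP moves the barrier, counted from the separated molecules, by 0.4 kcal/mol: the two values count as about the same.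

Next comes a different functional, taken through three basis sets. Begin with the basis set you have just met. The saddle point now comes out with a 9.8 kcal/mol barrier in electronic energy above the separated molecules at M06-2X/6-31G(d)//B3LYP-D3(BJ)/def2-SVP in the gas phase. For the two ends you have a -25.9 kcal/mol reaction energy in electronic energy between the separate, relaxed molecules of the two sides at M06-2X/6-31G(d)//B3LYP-D3(BJ)/def2-SVP in the gas phase. And the shift? In electronic energy in the gas phase, the change from B3LYP-D3(BJ)/def2-SVP to M06-2X/6-31G(d)//B3LYP-D3(BJ)/def2-SVP raises the barrier, counted from the separated molecules, by 5.8 kcal/mol.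

Take the second basis set of the three. Here you find a 12.1 kcal/mol barrier in electronic energy above the separated molecules at M06-2X/6-311+G(d,p)//B3LYP-D3(BJ)/def2-SVP in the gas phase. The ends of the step carry a -20.8 kcal/mol reaction energy in electronic energy between the separate, relaxed molecules of the two sides at M06-2X/6-311+G(d,p)//B3LYP-D3(BJ)/def2-SVP in the gas phase. What is the shift this time? In electronic energy in the gas phase, the change from B3LYP-D3(BJ)/def2-SVP to M06-2X/6-311+G(d,p)//B3LYP-D3(BJ)/def2-SVP raises the barrier, counted from the separated molecules, by 8.1 kcal/mol.

One basis set remains. The single point there yields a 10.9 kcal/mol barrier in electronic energy above the separated molecules at M06-2X/def2-TZVP//B3LYP-D3(BJ)/def2-SVP in the gas phase. Its counterpart for the two ends is a -27.4 kcal/mol reaction energy in electronic energy between the separate, relaxed molecules of the two sides at M06-2X/def2-TZVP//B3LYP-D3(BJ)/def2-SVP in the gas phase. And the shift for this last one? In electronic energy in the gas phase, the change from B3LYP-D3(BJ)/def2-SVP to M06-2X/def2-TZVP//B3LYP-D3(BJ)/def2-SVP raises the barrier, counted from the separated molecules, by 6.9 kcal/mol.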